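Take the reaction as drawn, `C[SiH2:7][CH2:5]/[CH:6]=[CH:4]/c1cccc(C#N)c1>>C[SiH2:7][C@H:4](c1cccc(C#N)c1)[CH:6]=[CH2:5]`, and start with what sits on the reacting atoms. On the left you have Si7, which carries a methyl group and two hydrogens, and its fourth bond goes to C5. What is C5? It is a methylene carbon, joined to Si7 on one side and to C6 on the other. C6 bears a single hydrogen and is double-bonded to C4. And what does C4 bear? One hydrogen and a benzene ring, and that ring carries a cyano group in the meta position, counted from the ring carbon attached to C4. So you have a silicon atom at one end of a three-carbon unit and an aryl group at the other end.

The step drawn here, read from left to right, is a 1,3-silyl shift of an allylsilane.

Now go to the right-hand side and find the silicon again. Where has it gone? It sits on C4, and it still carries its methyl group and its two hydrogens. C4 now bears four different groups: Si7, the cyanophenyl ring, C6 and one hydrogen, and the product is drawn with a defined configuration at that carbon. C6 still has its single hydrogen. C5 has become the methylene end of a terminal vinyl group, with Si7 gone from it.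

Which bonds must change to get you from left to right? Take the silicon bonds one at a time. Si7-C4 forms. Si7-C5 breaks. That makes one bond made and one bond lost at silicon, and both belong to the same step. Now look at the three carbons between those two silicon positions. C5-C6 rises to a double bond, and C6-C4 drops to a single bond. The double bond has therefore changed places within the three-carbon unit, and the aryl group that stood on an alkene carbon on the left stands on a saturated carbon on the right. What about the rest of the molecule? The benzene ring, the cyano group and the methyl group on silicon are drawn alike on both sides, and each keeps the atoms it started with.

How far a bond has come means the share that it has made of its change in Wiberg bond order between the path's two ends; energies are electronic, at B3LYP-D3(BJ)/def2-SVP, in the gas phase, counted from the minimum at the reactant end of the path. 46.2 kcal/mol is the barrier, +5.5 kcal/mol the reaction energy. The saddle point in numbers: Si7-C4 2.37 Å (bond order 0.24) and Si7-C5 2.45 Å (bond order 0.20). 53%: so far, on the mean, the two forming and breaking bonds have come at the saddle point; over 181 steps of the class, computed alike, the median is 51%, and the middle eight tenths run from 49% to 53%: this step lies at the upper edge of that span, within a point of its end. Of these steps the half with a reaction energy of +4.2 kcal/mol or under has its saddle points at a median of 51%, the other half at 53%: in this class the bonds have come less far at the saddle points of the less uphill steps; this step is of the more uphill half. Over 167 classes computed alike the classes' saddle points lie at a median of 26% in the most downhill third of the classes, by their median reaction energies (-107.9 kcal/mol to -35.0 kcal/mol), of 39% in the middle third and of 51% in the third at the uphill end (-7.8 kcal/mol to +38.4 kcal/mol); this step's class, at +4.2 kcal/mol, stands in the last third; for related steps textbooks know this direction, the more downhill the earlier the saddle point, as the Hammond postulate. Of every 100 steps of this step's class 0 have the bond in Si7-C4's place further along at the saddle point, 98 the one in Si7-C5's place, and in 2 the two are level or no call can be made; in this step Si7-C5 is the further along. Eight of ten or more of the steps of this step's class keep within 2 points of its median; allow for as much on a next step of the class; less far the less uphill that next step is.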